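A: Read the drawing first: `c1(ccc(cc1)Nc1nc([c:3]c(n1)OC[CH:2]=[CH2:6])O)C#N>>[c:3]12c(O)nc(Nc3ccc(cc3)C#N)nc1OC[CH:2][CH2:6]2`. C3 is a ring carbon that bears the radical. One neighbour of C3 carries the hydroxyl group, and the other carries the oxygen of the allyl group. The cyanophenylamino group sits on the ring carbon between the two ring nitrogens.

B: Which bonds change?

A: C6-C3 forms, and C6-C2 falls to a single bond. C2 bears the radical in the product. A new six-membered ring is fused to the pyrimidine ring there. As drawn, the step is a six-membered ring closure by an aryl radical onto an allyl group.

B: What would one expect from the structures alone?

A: The forecaster reasoned that an aryl radical is very reactive. The forecaster expected the electron-poor ring to make the radical more electrophilic and to lower the barrier. The forecaster argued that the short tether must stretch to bring C6 to the radical orbital at some cost. Freezing the rotations of the allyl chain should add to the free-energy barrier. Trading an alkene pi bond for a carbon-carbon sigma bond should make the closure strongly exothermic. The forecaster inferred an early transition state with C6-C3 long.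

B: What are the two bonds at the saddle point?

A: The saddle point shows a C6-C3 length of 2.35 Å in the transition state and a C6-C2 distance of 1.34 Å in the transition state. The forecast of 2.32 Å for C6-C3 is 0.03 Å shorter than the calculated value.

B: And C6-C2 in the two minima?

A: The optimised structures have C6-C2 of length 1.32 Å in the path's first minimum and a C6-C2 distance of 1.48 Å at the product end.

B: How high does the barrier lie?

A: Numbers mean gas-phase free energy (low modes treated after Grimme, 1 atm and 298 K), measured from the path's first minimum. The neural network potential OrbMol v2 provided both geometries and energies. The computation shows a 4.8 kcal/mol barrier. The blind guess of 8.0 kcal/mol for the barrier lies 3.2 kcal/mol over the calculated value. The barrier rests on a single initial conformer.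

B: And where does the step finish?

A: It comes out with a reaction energy of -41.7 kcal/mol, between the two end minima. The potential was fitted to ωB97M-V with def2-TZVPD.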